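`CC[N:4]=[N+:9]=[N-:2].CCO[C:5](C)=[CH2:8]>>CCO[C@@:5]1(C)[N:4](CC)[N:9]=[N:2][CH2:8]1`

`CC[N:4]=[N+:9]=[N-:2].C[C:5](C=O)=[CH2:8]>>CC[N:4]1[N:9]=[N:2][CH2:8][C@@:5]1(C)C=O`

Each of the two reactions drawn here, read from left to right, is a 1,3-dipolar cycloaddition of an azide to an alkene.

Both reactions start from the same azide, ethyl azide, whose chain of three nitrogens runs N4, N9, N2 and carries the ethyl group on N4. Its partner in each case is an alkene with the double bond C5-C8, in which C8 is a terminal methylene and C5 carries a methyl group. In both members two bonds form, N4-C5 and N2-C8, and no bond is drawn as breaking: C5-C8 drops to a single bond and N4-N9 drops to a single bond, while N9 and N2 are drawn doubly bonded in the product. The one group that is changed stands on C5, an atom that takes on a new bond. The ethoxy member has an ethoxy group there, joined to C5 through its oxygen; the formyl member has a formyl group, joined through its carbon, with its carbon-oxygen double bond unchanged as drawn. Each product is a triazoline, a five-membered ring of N4, N9, N2, C8 and C5, with the ethyl group on N4. In that ring C5 holds N4, C8, the methyl group and the changed group.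

The geometries come from B3LYP-D3(BJ)/def2-SVP for both kinds of energy, the harmonic frequencies from the same level; at 1.0 kcal/mol or less a gap counts as too close to call; for either member a barrier is the height above the separated molecules; the numbers compared are barriers at B3LYP-D3(BJ)/def2-SVP in the gas phase; the free energies are for 298.15 K, each molecule taken as an ideal gas at 1 atm; two freely moving molecules have become one body at the saddle point, which trades translation and rotation for vibration, and the free energy counts this trade where the electronic energy does not. In electronic energy the barrier is 14.7 kcal/mol for the ethoxy member and 11.3 kcal/mol for the formyl member; between the two lies a gap of 3.4 kcal/mol, the formyl member being the lower. The ethoxy member comes to a barrier of 27.2 kcal/mol in free energy, the formyl member to one of 25.4 kcal/mol: the formyl member has the lower one, by 1.8 kcal/mol. Between electronic energy and free energy the two barriers move by +12.5 kcal/mol (the ethoxy member) and +14.1 kcal/mol (the formyl member); the gap, the formyl member's barrier less the ethoxy member's, goes from -3.4 kcal/mol to -1.8 kcal/mol: a move of 1.6 kcal/mol. Over 490 counted pairs, made of 505 reactions of this class, the sizes of the moves have these medians: 13.8 kcal/mol for a barrier, 0.5 kcal/mol for a gap; for eight of ten gaps the move is 1.0 kcal/mol or less; counted over the 278 pairs whose gap is called in electronic energy: the same order in free energy in 222, the other order in none, too close to call in 56; this pair is among those counted. Should a further pair of this class come up, what the gap is in electronic energy serves as the estimate in free energy, and 1.0 kcal/mol is what eight of ten keep within; against a gap's 0.5 kcal/mol, a barrier's own median move is 13.8 kcal/mol: twice as much or more; none of these numbers says how accurate the harmonic treatment is. This pair's own move of the gap, 1.6 kcal/mol, lies beyond the 1.0 kcal/mol of eight in ten; the order of the two holds, with the formyl member the lower in electronic energy as in free energy.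

How often such an estimate holds was counted on some computed cases of the class; for further cases it may hold less often.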